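`CC(C)(C(F)(F)F)[C:4]#[CH:6].C[S:7][OH:8]`

The alkyne carbon C4 carries a quaternary carbon, and that carbon bears two methyl groups and a trifluoromethyl group. The other alkyne carbon, C6, is the terminal one and carries one hydrogen. In the second molecule, S7 carries a methyl group and is bonded to O8, and O8 carries H8, the one hydrogen that the step moves. The two molecules are `C#CC(C)(C)C(F)(F)F` and `CSO`, and the reaction as drawn is `CC(C)(C(F)(F)F)[C:4]#[CH:6].C[S:7][OH:8]>>CC(C)(C(F)(F)F)[C:4](=[CH2:6])[S@@:7](C)=[O:8]`. As drawn, from left to right, this step is a syn addition of a sulfenic acid to an alkyne over five centres, giving the vinyl sulfoxide.

Reading the two sides against each other gives the bond changes. H8 leaves O8 and ends up on C6, so C6-H8 forms and O8-H8 breaks. S7 ends up on C4, so C4-S7 forms. Two bonds thus form and one breaks in the same step. C6-C4 is drawn as a triple bond on the left and as a double bond on the right. O8 stays on S7, now drawn with a double bond, and the methyl group stays on S7 as well. In the drawn product, C4 carries S7, C6 and the quaternary carbon, and C6 is a methylene end with two hydrogens. The quaternary carbon and its three groups take part in none of the drawn bond changes.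

Throughout, the level is B3LYP-D3(BJ)/def2-SVP in the gas phase, the energies are given in electronic energy and a barrier is counted from the complex of the two partners, unless something else is named. By bond order is meant the Wiberg bond order in the IAO basis. The three bonds to watch along the path are C6-H8, C4-S7 and O8-H8. At 3% of the stretch of the path in which the bonds change, the electronic energy at B3LYP-D3(BJ)/def2-SVP in the gas phase is 8.1 kcal/mol above the complex of the two partners, with C6-H8 at 1.90 Å (bond order 0.07), C4-S7 at 2.87 Å (0.06), O8-H8 at 0.99 Å (0.79).

Where does the transition state lie? The transition state lies at 57% of the stretch of the path in which the bonds change, and judged by how far the bond changes have come, the transition state is early. The path runs in one stage.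

How high does the path climb? The climb comes out as a barrier of 16.8 kcal/mol at B3LYP-D3(BJ)/def2-SVP in the gas phase, in electronic energy, above the complex of the two partners. Beside it stands a barrier of 19.3 kcal/mol at ωB97M-V/def2-TZVP//B3LYP-D3(BJ)/def2-SVP in the gas phase, in electronic energy, above the complex of the two partners.

Do the two bonds at H8, O8-H8 and C6-H8, change together? Along the path O8-H8 and C6-H8 change together, and O8-H8 and C6-H8 are about equally far along at the transition state. How far along the path does each of the three bonds make its change? C6-H8 has made half of its change by 60% of the stretch of the path in which the bonds change, C4-S7 has made half of its change by 59% of that stretch, and O8-H8 has made half of its change by 60% of that stretch.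

Past the transition state, the atoms to look at again are C6, H8, C4, S7 and O8. At 99% of the stretch of the path in which the bonds change, the electronic energy at B3LYP-D3(BJ)/def2-SVP in the gas phase is 8.0 kcal/mol below the complex of the two partners, with C6-H8 at 1.10 Å (bond order 0.89), C4-S7 at 2.03 Å (0.75), O8-H8 at 1.97 Å (0.05). The point at 99% of that stretch is not the path's end: its energy stands 6.4 kcal/mol above the minimum at the product end of the path. For the step as a whole, the calculation gives a reaction energy of -14.4 kcal/mol at B3LYP-D3(BJ)/def2-SVP in the gas phase, in electronic energy, between the minima at the two ends of the path. A basis as small as def2-SVP describes oxidised sulfur poorly. On the same geometries the more reliable ωB97M-V/def2-TZVP gives this step a reaction energy of -21.6 kcal/mol.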